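`C1CC1/[CH:6]=[S+:7]/[O-:9].C[C:4]#[C:3]c1ccoc1`

The bonds change in a ring of five atoms: C6, S7 and O9 from one molecule, C3 and C4 from the other. The three-atom unit belongs to the sulfine `[O-]/[S+]=C/C1CC1`, labelled `C1CC1/[CH:6]=[S+:7]/[O-:9]`. C6 is double-bonded to S7, S7 carries a formal positive charge, and O9, bonded to S7, carries a formal negative charge. C6 has one hydrogen and a cyclopropyl group, and that group stands trans to O9 across the double bond. The two-atom unit is the triple bond of the alkyne `CC#Cc1ccoc1`, labelled `C[C:4]#[C:3]c1ccoc1`. C4 bears a methyl group. C3 bears a furan ring, attached through a ring carbon with one carbon between it and the ring oxygen. Both alkyne carbons carry a substituent, and neither carries a hydrogen.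

At one end of the three-atom unit, C6-C3 forms. At the other end, O9-C4 forms. C6-S7 drops to a single bond, and C3-C4 goes from a triple bond to a double bond. The chain now closes on itself, running from O9 through S7, C6, C3 and C4 back to O9.

The product is `C[C:4]1=[C:3](c2ccoc2)[C@@H:6](C2CC2)[S:7][O:9]1`, a five-membered ring of one oxygen, one sulfur and three carbons. The cyclopropyl group stays on C6, which keeps its hydrogen, is bonded to S7 and C3, and is drawn as a stereocentre. The furan ring stays on C3 and the methyl group stays on C4. C4 also carries O9, and S7 sits between C6 and O9 with no formal charge on either heteroatom. The cyclopropane ring and the furan ring come through unchanged as drawn.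

A card of this reaction's class is counted over 39 reactions that we have computed ourselves, each with a path that joins its two ends; each is, as drawn, a 1,3-dipolar cycloaddition of a sulfine (a thiocarbonyl oxide) to an alkyne; all of them pair a thiocarbonyl S-oxide with an internal alkyne, and vary in the group trans to the oxygen on the thiocarbonyl S-oxide's hydrogen-bearing carbon and in the group on the triple bond across from the methyl group. A barrier counts from the separated molecules; all energies are electronic, at ωB97M-V/def2-TZVP//B3LYP-D3(BJ)/def2-SVP in the gas phase. Eight of ten barriers of the card lie between 17.9 kcal/mol and 24.1 kcal/mol; the median is 21.2 kcal/mol. Tried on its own members, each left out in turn, the median of the others misses the calculated barrier by 2.0 kcal/mol on the mean; 49% of these estimates lie within two kcal/mol. For this reaction the estimate, the median of the other members, is 21.2 kcal/mol. Its calculated barrier is 22.0 kcal/mol. Among the card's barriers this one lies inside the span that holds eight of ten. The estimate missed by 0.8 kcal/mol, too low; that is smaller than the card's mean error of 2.0 kcal/mol. At the saddle point, for C6-C3 eight of ten of the card's reactions have 2.16 Å to 2.31 Å, the card estimates 2.28 Å, and the calculation gives 2.30 Å; for O9-C4 eight of ten of the card's reactions have 2.09 Å to 2.28 Å, the card estimates 2.20 Å, and the calculation gives 2.07 Å. As judged by how far its bonds have changed, the saddle point is early.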